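In `C[C:9](=O)[O:5][N-:7][C:4](=[O:8])[CH2:1]C1CCCC1>>C[C:9](=O)[O-:5].C1CCC([CH2:1][N:7]=[C:4]=[O:8])C1`, C1-N7 forms, while C1-C4 and N7-O5 break. As drawn, from left to right, this step is a Lossen rearrangement of an O-acyl hydroxamate anion to an isocyanate and a carboxylate ion. In the reactant, N7 carries the formal negative charge and is bonded to C4 and to O5. C4 bears O8 as its carbonyl oxygen and C1 as a methylene carbon, and O5 is attached to C9, the carbonyl carbon of the acyl group. The ring on the methylene end is a cyclopentane ring of five carbon atoms, and the drawing leaves it as it is. On the product side, the formal negative charge stands on O5 of the carboxylate, and the methylene carbon C1 is attached to N7. C4-N7 rises to a double bond in the drawn isocyanate, where N7, C4 and O8 form one chain.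

How high is the saddle point that separates these two ends? And since one saddle point carries several energies, which of them is meant when one speaks of the barrier of this step? The setting, unless another is named: electronic energy, ωB97M-V/def2-TZVP//B3LYP-D3(BJ)/ma-def2-SVP (with p functions on hydrogen), a conductor-like polarizable continuum model of water; a barrier is measured from the minimum at the reactant end of the path; the geometries were optimised in that medium too. The calculation places the saddle point at a 29.5 kcal/mol barrier above the minimum at the reactant end of the path, in electronic energy at ωB97M-V/def2-TZVP//B3LYP-D3(BJ)/ma-def2-SVP (with p functions on hydrogen) in a conductor-like polarizable continuum model of water.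

What becomes of that number as terms join the bare electronic energy, and which way does each one move it? Next comes a 26.8 kcal/mol barrier above the minimum at the reactant end of the path, in electronic energy with zero-point energy at ωB97M-V/def2-TZVP//B3LYP-D3(BJ)/ma-def2-SVP (with p functions on hydrogen) in a conductor-like polarizable continuum model of water. The stage after that brings a 27.4 kcal/mol barrier above the minimum at the reactant end of the path, in enthalpy at ωB97M-V/def2-TZVP//B3LYP-D3(BJ)/ma-def2-SVP (with p functions on hydrogen) in a conductor-like polarizable continuum model of water. Free energy in its harmonic form stands at a 27.3 kcal/mol barrier above the minimum at the reactant end of the path, in free energy (harmonic, 1 atm) at ωB97M-V/def2-TZVP//B3LYP-D3(BJ)/ma-def2-SVP (with p functions on hydrogen) in a conductor-like polarizable continuum model of water. Two further choices remain within free energy: the low modes and the standard state. The treatment of the low modes gives a 26.9 kcal/mol barrier above the minimum at the reactant end of the path, in free energy (low modes after Grimme, 1 atm) at ωB97M-V/def2-TZVP//B3LYP-D3(BJ)/ma-def2-SVP (with p functions on hydrogen) in a conductor-like polarizable continuum model of water. The standard state is the reference concentration or pressure to which the free energy of each dissolved species is referred. Taken to the molar reference, the two treatments give a 27.3 kcal/mol barrier above the minimum at the reactant end of the path, in free energy (harmonic, 1 M) at ωB97M-V/def2-TZVP//B3LYP-D3(BJ)/ma-def2-SVP (with p functions on hydrogen) in a conductor-like polarizable continuum model of water and a 26.9 kcal/mol barrier above the minimum at the reactant end of the path, in free energy (low modes after Grimme, 1 M) at ωB97M-V/def2-TZVP//B3LYP-D3(BJ)/ma-def2-SVP (with p functions on hydrogen) in a conductor-like polarizable continuum model of water. The same step can also be read as a shift at the level of the geometries. Going from electronic energy to free energy (harmonic, 1 M) at B3LYP-D3(BJ)/ma-def2-SVP (with p functions on hydrogen) in a conductor-like polarizable continuum model of water lowers the barrier, counted from the minimum at the reactant end of the path, by 2.2 kcal/mol.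

A separate question concerns the electronic barrier itself: how does it stand when the structures are kept and the level of theory is exchanged? On the geometries optimised at B3LYP-D3(BJ)/ma-def2-SVP (with p functions on hydrogen), the saddle point's and those of the minima on both sides, the barrier in electronic energy above the minimum at the reactant end of the path in a conductor-like polarizable continuum model of water comes to 26.3 kcal/mol at B3LYP-D3(BJ)/ma-def2-SVP (with p functions on hydrogen), 23.4 kcal/mol at B3LYP-D3(BJ)/def2-TZVP, 30.4 kcal/mol at M06-2X/def2-TZVP, 28.8 kcal/mol at ωB97X-D/def2-TZVP and 29.5 kcal/mol at ωB97M-V/def2-TZVP.

Where does the step lead once the saddle point is passed? The path closes with a reaction energy between the minima at the two ends of the path, in electronic energy at B3LYP-D3(BJ)/ma-def2-SVP (with p functions on hydrogen) in a conductor-like polarizable continuum model of water that comes to -35.1 kcal/mol. The step has a reaction energy between the minima at the two ends of the path, in electronic energy at ωB97M-V/def2-TZVP//B3LYP-D3(BJ)/ma-def2-SVP (with p functions on hydrogen) in a conductor-like polarizable continuum model of water that comes to -30.5 kcal/mol.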